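`[H]/[N:11]=[C:6](/ON)[C:5](C=C)=[O:3].[H][H]>>C=C/[C:5]([OH:3])=[C:6](\ON)[NH2:11]` is the first reaction, and `[CH2:1]=[CH2:14].[H]/N=C/[C:10](=O)/[CH:8]=N/[H]>>[H]/N=C/[C:10](=O)[CH2:14][CH2:1]/[CH:8]=N/[H]` is the second reaction. When dihydrogen adds across the keto imine chain and ethylene is set into a carbon-carbon bond of the diimino ketone, how do the two barriers stand to each other, in electronic energy and in free energy?

Note to self: go through the first reaction atom by atom. Its organic partner is `[H]/[N:11]=[C:6](/ON)[C:5](C=C)=[O:3]`. The carbonyl carbon C5 holds O3 and is joined on one side to a vinyl group and on the other to C6. C6 is an imine carbon: it has a double bond to N11, and N11 carries one hydrogen. C6 also bears an oxygen, and that oxygen carries an amino group, which makes the substituent an aminooxy group. Reading along O3, C5, C6 and N11 gives two double bonds with a single bond between them and a heteroatom at each end. The other partner, `[H][H]`, is dihydrogen, its atoms named Ha and Hb.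

The product is `C=C/[C:5]([OH:3])=[C:6](\ON)[NH2:11]`. Check it against the start, bond by bond. Ha-Hb breaks. O3-Ha forms, giving a hydroxyl group on C5. N11-Hb forms, giving an amino group on C6. Between those two ends the bonding shifts: C5-O3 drops to a single bond, C6-N11 drops to a single bond, and C6-C5 rises to a double bond. What stands at the end is a carbon-carbon double bond with a hydroxyl group and the vinyl group on C5, and an amino group and the aminooxy group on C6. The carbonyl group, the imine and dihydrogen are gone. The vinyl group and the aminooxy group come through as drawn. At the transition state the reacting atoms Ha, Hb, N11, C6, C5 and O3 form a ring of six atoms.

Now the second reaction. One partner is ethylene, `[CH2:1]=[CH2:14]`, with C1 and C14 as its carbons. The other is `[H]/N=C/[C:10](=O)/[CH:8]=N/[H]`, a ketone with an imine on each side. The carbonyl carbon C10 holds the oxygen and is joined to C8 and to an unlabelled imine carbon. C8 bears one hydrogen and a double bond to a nitrogen, and that nitrogen carries one hydrogen. The imine on the other side of C10 is built alike.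

The product is `[H]/N=C/[C:10](=O)[CH2:14][CH2:1]/[CH:8]=N/[H]`. C10-C8 breaks. C14-C10 forms and C1-C8 forms. C14-C1 drops to a single bond. The ethylene carbons end up as two methylene groups, and C10 and C8 are now joined through C14 and C1. The carbonyl group and both imine groups are still there at the end, and the new feature is the two-carbon chain between C10 and C8. At the transition state C1, C14, C10 and C8 form a ring of four atoms.

Side by side, the drawings have a common motif: each organic partner holds a carbonyl group right next to an imine carbon. What happens at that spot is different. In the first reaction the carbonyl and imine double bonds both go down to single bonds, and the carbon-carbon bond between them gains double-bond character. In the second reaction those double bonds stay as drawn, and the carbon-carbon bond between the two groups breaks. The first drawing ends with new bonds from oxygen and nitrogen to hydrogen, the second with new carbon-carbon bonds. The rings at the two transition states also differ in size, six atoms against four.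

With the dihydrogen addition next to the ethylene insertion on the page, in the first reaction a hydrogen is among the atoms whose bonds form or break, in the second reaction none is; both start from two molecules and end as one; the two are paired because their electronic barriers lie within 5.0 kcal/mol, their heavy atoms within three, they share no molecule and are not of one class.

Each barrier is counted from the separated molecules; all stand at ωB97M-V/def2-TZVP on geometries from B3LYP-D3(BJ)/def2-SVP in the gas phase. Zero-point and thermal terms come from a frequency calculation at B3LYP-D3(BJ)/def2-SVP, at 298.15 K.

From electronic energy to free energy, the first reaction's barrier in kcal/mol reads 55.6 (electronic energy), 58.0 (zero-point energy added), 55.9 (enthalpy), 65.9 (free energy, harmonic, 1 atm), 63.6 (free energy, low modes after Grimme, 1 M).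

The barrier of the second reaction, kind by kind, in kcal/mol: 56.3 (electronic energy), 57.1 (with zero-point energy), 55.9 (enthalpy), 68.8 (free energy, harmonic, 1 atm), 66.9 (free energy, low modes after Grimme, 1 M).

At 298.15 K a move of the standard state from 1 atm to 1 M takes 1.9 kcal/mol (RT ln 24.46) off both free-energy barriers: two molecules become one saddle point in each reaction. Apart from the standard state, the last step moves the first reaction's barrier by -0.4 and the second's by 0.0 kcal/mol: the low modes' treatment after Grimme.

In electronic energy the two barriers lie within 1.0 kcal/mol of each other; in free energy (low modes after Grimme, 1 M) the second reaction's is the higher by 3.3 kcal/mol. Zero-point energy changes the first reaction's barrier less the second's by +1.6, the step to enthalpy by -0.9, the step to free energy by -2.9 and the last step by -0.4 kcal/mol: -2.6 kcal/mol in all, from -0.7 kcal/mol in electronic energy to -3.3 kcal/mol in free energy (low modes after Grimme, 1 M); a plus raises the first reaction's barrier against the second's. Of the four steps the step to free energy moves the gap most; that step leads in 42 of every 100 pairs of this kind (a hydrogen at the changing bonds in one reaction alone; both from two molecules to one) chosen as this one is, computed alike, in which one step leads at all; what the step to free energy gives, zero-point energy takes back in part. Going from enthalpy to free energy (harmonic, 1 atm) moves the second reaction's barrier by +12.9 and the first reaction's by +10.0 kcal/mol: the second reaction's step is the higher by 2.9 kcal/mol. Of the first reaction's step of +10.0 kcal/mol from enthalpy to free energy (harmonic, 1 atm), translation gives +8.4, rotation +0.9, the vibrations +0.7 kcal/mol. The second reaction: translation +10.5, rotation +4.3, vibrations -1.9 kcal/mol: together the step of +12.9 kcal/mol from enthalpy to free energy (harmonic, 1 atm). The gap between the two steps comes from the motion of whole molecules (translation and rotation), 5.5 kcal/mol; 2.6 kcal/mol of it is taken back by the vibrations; the larger of the two differences comes from the motion of whole molecules in 82 of 100 pairs of this kind in which this step leads. In 67 of 100 pairs of this kind the zero-point step is the lower where a hydrogen is among the atoms whose bonds form or break; in this pair it is the other way round; here every pair of the kind is counted, whichever step leads, and only the two zero-point steps are compared.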